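The two alkenes `CO[CH:4]=[CH2:3]` and `O=C[CH:4]=[CH2:3]` differ in one group, and that group stands on C4: a methoxy group in the one, a formyl group in the other. C3 carries only hydrogens in both. The partner in both members is the azide `O=[N+]([O-])c1cccc([N:1]=[N+:6]=[N-:2])c1`, in which N1 bears an aryl ring with a nitro group in the meta position, N6 is the central nitrogen and N2 the terminal one. The methoxy member is drawn as `O=[N+]([O-])c1cccc([N:1]=[N+:6]=[N-:2])c1.CO[CH:4]=[CH2:3]>>CO[C@H:4]1[N:2]=[N:6][N:1](c2cccc([N+](=O)[O-])c2)[CH2:3]1`, the formyl member as `O=[N+]([O-])c1cccc([N:1]=[N+:6]=[N-:2])c1.O=C[CH:4]=[CH2:3]>>O=C[C@@H:4]1[N:2]=[N:6][N:1](c2cccc([N+](=O)[O-])c2)[CH2:3]1`. Two bonds form, N1-C3 and N2-C4, and a five-membered ring closes in the drawn product. C3-C4 and N1-N6 each drop to a single bond. The varied group thus sits directly on an atom that gains a bond.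

The forecaster reasoned that the formyl group would withdraw electron density and give C3 the largest coefficient in the empty orbital of the alkene. It reasoned that C3 would then pair with the aryl-bearing N1 and that the terminal N2 would reach C4. The forecaster thought this orientation would be the natural one for the formyl member. For the methoxy member the forecaster judged the same orientation to be mismatched. That mismatch should cost energy, and the nitro group should be unable to make good the loss. The forecaster expected the formyl member on its s-cis path to have the lower barrier by a definite gap.

Unless something else is named, an energy here is an electronic energy at ωB97M-V/def2-TZVP on geometries from B3LYP-D3(BJ)/def2-SVP in the gas phase and a barrier is counted from the separated molecules. The blind forecast that the formyl member would have the lower barrier holds: the barrier in electronic energy above the separated molecules at ωB97M-V/def2-TZVP//B3LYP-D3(BJ)/def2-SVP in the gas phase for the formyl member, 16.7 kcal/mol, is lower than that for the methoxy member, 23.2 kcal/mol. On the size of the gap, the blind forecast of 3.0 kcal/mol for the gap by which the formyl member would lie below the other, both barriers taken in electronic energy above the separated molecules at ωB97M-V/def2-TZVP//B3LYP-D3(BJ)/def2-SVP in the gas phase, came out 3.5 kcal/mol too small. In the calculation, the barrier in electronic energy above the separated molecules at ωB97M-V/def2-TZVP//B3LYP-D3(BJ)/def2-SVP in the gas phase of the methoxy member lies 6.5 kcal/mol above that of the formyl member.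

Each transition state comes next. In both members the reacting atoms form a ring of five atoms, and the formyl member is s-cis, with the oxygen of the non-reacting carbonyl group on the same side of its bond to C4 as the double bond C3-C4. N2-C4 closes on the atom bearing the varied group, and N1-C3 closes on C3. By bond order is meant the Wiberg bond order in the IAO basis, at B3LYP-D3(BJ)/def2-SVP. At these two bonds, the two members are about the same in the mean share of their change in bond order that the two forming bonds have made, the share of its change in bond order that N1-C3 has made and the share of its change in bond order that N2-C4 has made, all at the transition state. Along the path, the transition state is early in both members. The evenness of the two forming bonds is expressed as a synchronicity, and the synchronicity at the transition state of the formyl member, 0.88, is smaller than that at the transition state of the methoxy member, 0.99. Both paths end in the drawn ring, `CO[C@@H]1CN(c2cccc([N+](=O)[O-])c2)N=N1` in the methoxy member and `O=C[C@H]1CN(c2cccc([N+](=O)[O-])c2)N=N1` in the formyl member, and the reaction energy in electronic energy between the separate, relaxed molecules of the two sides at ωB97M-V/def2-TZVP//B3LYP-D3(BJ)/def2-SVP in the gas phase for the methoxy member, -30.3 kcal/mol, is lower than that for the formyl member, -28.8 kcal/mol. Finally, the barrier in electronic energy above the separated molecules at B3LYP-D3(BJ)/def2-SVP in the gas phase for the formyl member, 10.5 kcal/mol, is lower than that for the methoxy member, 16.4 kcal/mol.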